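`CCOC(=O)[C@H:3](C)/[CH:8]=[CH:5]\[CH:6]=[CH2:1]`

Two bonds to one hydrogen define this step: H3-C3 breaks and H3-C1 forms. In the starting ester `CCOC(=O)[C@H:3](C)/[CH:8]=[CH:5]\[CH:6]=[CH2:1]` the atom C3 carries H3, a methyl group and the ester group, and it is joined through C8, C5 and C6 to the terminal methylene carbon C1.

What happens to the carbon chain between the two ends? As drawn, C3-C8 rises to a double bond and C8-C5 drops to a single bond. In the same step C5-C6 rises to a double bond and C6-C1 drops to a single bond. The result is `CCOC(=O)/[C:3](C)=[CH:8]/[CH:5]=[CH:6]\[CH3:1]`, in which C1 has become a methyl group and the diene is attached directly to the ester group.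

What shape does the molecule take as H3 moves to C1? The saddle point located in the calculation has the ester carbonyl group s-cis to the forming C3-C8 double bond. It and the minima on both sides were optimised at B3LYP-D3(BJ)/def2-SVP in the gas phase, and every other level is a single point on those geometries.

How high is the barrier, and how does its value depend on the level named with it? One convention comes before any energy: what follows is electronic energy at B3LYP-D3(BJ)/def2-SVP in the gas phase wherever nothing else is named, with each barrier counted from the reactant at its lowest located minimum.

The geometry's own level comes with a barrier in electronic energy above the reactant at its lowest located minimum at B3LYP-D3(BJ)/def2-SVP in the gas phase that comes to 33.6 kcal/mol. With the other basis set named here, the hydrogen shift has a barrier in electronic energy above the reactant at its lowest located minimum at B3LYP-D3(BJ)/6-31G(d)//B3LYP-D3(BJ)/def2-SVP in the gas phase that comes to 34.7 kcal/mol. The next level to ask yields a barrier in electronic energy above the reactant at its lowest located minimum at M06-2X/6-311+G(d,p)//B3LYP-D3(BJ)/def2-SVP in the gas phase that comes to 37.0 kcal/mol. The remaining level returns a barrier in electronic energy above the reactant at its lowest located minimum at PBE0-D3(BJ)/def2-TZVP//B3LYP-D3(BJ)/def2-SVP in the gas phase that comes to 32.7 kcal/mol.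

What does the step release or cost between its two minima? At the geometry's own level the computed answer is a reaction energy in electronic energy between the separate, relaxed molecules of the two sides at B3LYP-D3(BJ)/def2-SVP in the gas phase that comes to -7.5 kcal/mol. The single points supply a reaction energy in electronic energy between the separate, relaxed molecules of the two sides at B3LYP-D3(BJ)/6-31G(d)//B3LYP-D3(BJ)/def2-SVP in the gas phase that comes to -8.0 kcal/mol. Next stands a reaction energy in electronic energy between the separate, relaxed molecules of the two sides at M06-2X/6-311+G(d,p)//B3LYP-D3(BJ)/def2-SVP in the gas phase that comes to -4.9 kcal/mol. The list closes with a reaction energy in electronic energy between the separate, relaxed molecules of the two sides at PBE0-D3(BJ)/def2-TZVP//B3LYP-D3(BJ)/def2-SVP in the gas phase that comes to -7.1 kcal/mol.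

How large is each shift of the barrier against the geometry's own level? Taking the levels in the same order, in electronic energy in the gas phase, the change from B3LYP-D3(BJ)/def2-SVP to B3LYP-D3(BJ)/6-31G(d)//B3LYP-D3(BJ)/def2-SVP raises the barrier, counted from the reactant at its lowest located minimum, by 1.1 kcal/mol. For the next one, in electronic energy in the gas phase, the change from B3LYP-D3(BJ)/def2-SVP to M06-2X/6-311+G(d,p)//B3LYP-D3(BJ)/def2-SVP raises the barrier, counted from the reactant at its lowest located minimum, by 3.4 kcal/mol. Finally, in electronic energy in the gas phase, the change from B3LYP-D3(BJ)/def2-SVP to PBE0-D3(BJ)/def2-TZVP//B3LYP-D3(BJ)/def2-SVP moves the barrier, counted from the reactant at its lowest located minimum, by 0.9 kcal/mol, which counts as about the same.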